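How far has each moving hydrogen got at the top of this step, and how high is that top? I start from the drawing: `COC(=O)[C:9]1=[CH:12][CH:1]=[C:3](C)[CH2:6][CH2:8]1.[CH2:13]=[CH2:10]>>COC(=O)[c:9]1[cH:12][cH:1][c:3](C)[cH:6][cH:8]1.[CH3:13][CH3:10]`. As drawn, from left to right, this step is a transfer of two hydrogens from a dihydroarene to an alkene, drawn as one step. Partner A is `COC(=O)[C:9]1=[CH:12][CH:1]=[C:3](C)[CH2:6][CH2:8]1`, which bears C1, C3, H8, C6, C8, C9, H6 and C12, and partner B is `[CH2:13]=[CH2:10]`, which bears C10 and C13.

I read the bonds off the two sides. Two bonds must form, H6-C13 and H8-C10. Two must break, H6-C6 and C8-H8. H6 goes to C13, and H8 goes to C10. Partner A has a six-membered ring. C6 and C8 are neighbours in it. The ester group stands on C9, the neighbour of C8. The methyl group stands on C3, the neighbour of C6.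

Two things are open. Is there an intermediate on the way? Do the two hydrogens move as a pair? I take the path next. The path runs in one stage. On the forming side, along the path H6-C13 and H8-C10 change together. On the breaking side, along the path H6-C6 and C8-H8 change together.

Now the transition state. How long are the four bonds there? The optimised structure has H6-C13 at 1.46 Å and H8-C10 at 1.46 Å and H6-C6 at 1.31 Å and C8-H8 at 1.29 Å at the transition state. This structure carries a single imaginary frequency of 1417i cm-1.

Next I want a yardstick for the bonds: the bond orders are of Wiberg's kind, in the IAO basis and the charges are IAO charges, at B3LYP-D3(BJ)/def2-SVP. What bond order do the two new bonds carry? The bond order of H6-C13 at the transition state, 0.39, and that of H8-C10, 0.38, are about the same. And the two old ones? The bond order of H6-C6 at the transition state, 0.54, and that of C8-H8, 0.55, are about the same. How far has each come? H6-C13 has made 40% of its change in bond order at the transition state, and H8-C10 has made 39% of its change in bond order. On the breaking side, H6-C6 has made 43% of its change in bond order, and C8-H8 has made 40% of its change in bond order. On average the four forming and breaking bonds stand at 41% of their change in bond order, and this is a central transition state.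

Which partner gives up electrons? Here partner A has given up 0.08 e of charge at the transition state, and partner B has taken up 0.08 e of charge at the transition state.

Now the height. For the energies I fix the frame: the level is ωB97M-V/def2-TZVP//B3LYP-D3(BJ)/def2-SVP in the gas phase, the energies are given in electronic energy and a barrier is counted from the separated molecules, unless something else is named. For the climb itself, the calculation gives a barrier that comes to 33.5 kcal/mol above the separated molecules, in electronic energy at ωB97M-V/def2-TZVP//B3LYP-D3(BJ)/def2-SVP in the gas phase. The step ends with a -37.3 kcal/mol reaction energy between the separate, relaxed molecules of the two sides, in electronic energy at ωB97M-V/def2-TZVP//B3LYP-D3(BJ)/def2-SVP in the gas phase.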